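`FC(F)(F)[C:7]1=[CH:5][C@@H:6](C2CC2)[O:1]1>>FC(F)(F)[C:7](/[CH:5]=[CH:6]/C1CC1)=[O:1]`

`COC[C@@H:6]1[CH:5]=[C:7](C(F)(F)F)[O:1]1>>COC/[CH:6]=[CH:5]/[C:7](C(F)(F)F)=[O:1]`

Taken from left to right as drawn, the one reaction is a four-electron ring opening of a 2H-oxete and so is the other.

Note to self, start with the shared part: the cyclopropyl member and the methoxymethyl member both carry the trifluoromethyl group on C7, and both have the same reacting atoms, O1, C5, C6 and C7. Left-hand side, each member: a four-membered ring of one oxygen and three carbons. In that ring C7 is double-bonded to C5, O1 is bonded to C7 and C6, and C6 is the saturated carbon, with one hydrogen and the varied group. Right-hand side, each member: an open-chain unsaturated ketone, with O1 as the carbonyl oxygen. Bond changes, the same for both: O1-C6 breaks, which opens the ring. O1-C7 rises to a double bond. C5-C6 rises to a double bond. C7-C5 drops to a single bond.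

The one changed group stands on C6: a cyclopropyl ring in the cyclopropyl member, a methoxymethyl group in the methoxymethyl member. On the left it sits directly on an atom whose bonds change, the ring carbon bonded to O1. On the right it sits on that same atom, now the end of the chain, next to C5.

Reaction energies are ranked with their signs, the more negative being the lower, and not ranked at 1.0 kcal/mol or less apart; the structures of reactants and products were optimised once, in the gas phase, and both media use them; the level B3LYP-D3(BJ)/def2-SVP and electronic energy are common to the four reaction energies; for both members the reaction energy is taken between the reactant and the product, each at its lowest located minimum, right-hand side less left-hand side.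

The cyclopropyl member has a reaction energy of -30.8 kcal/mol in the gas phase, the methoxymethyl member one of -28.4 kcal/mol, so that the cyclopropyl member lies 2.4 kcal/mol lower.

In a conductor-like polarizable continuum model of acetonitrile the reaction energy of the cyclopropyl member is -32.1 kcal/mol and that of the methoxymethyl member -29.6 kcal/mol; the difference comes to 2.5 kcal/mol, and the lower value belongs to the cyclopropyl member.

On paper, the methoxymethyl member's reaction forwards and the cyclopropyl member's backwards add up to an exchange, whose energy is the methoxymethyl member's reaction energy less the cyclopropyl member's.

As the medium changes, the cyclopropyl member's reaction energy shifts by -1.3 kcal/mol, the methoxymethyl member's by -1.2 kcal/mol; that takes the difference from +2.4 kcal/mol to +2.5 kcal/mol: a change of 0.1 kcal/mol.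

For this class the count runs over 368 pairs, which draw on 264 reactions: 0.6 kcal/mol is the median size of a difference's change, 1.0 kcal/mol that of a reaction energy's shift; in eight pairs out of ten the change is 1.1 kcal/mol or less; for the 303 pairs that can be ranked in the gas phase, the ranking in the conductor-like model of acetonitrile is the same in 289, reversed in none and too close to call in 14; this pair is part of that count.

For a pair of the class that was not counted, the difference in the conductor-like model of acetonitrile can be put equal to the one in the gas phase, a rule that is off by 1.1 kcal/mol or less eight times out of ten; of the 303 ranked pairs the ranking survives in 289; single reaction energies are shifted more, but less than twice as much: 1.0 kcal/mol against 0.6 kcal/mol in the median; the 1.1 kcal/mol reflects how the differences scatter, not how accurate the continuum model is.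

In this pair the difference changes by 0.1 kcal/mol, within the rule's 1.1 kcal/mol; the cyclopropyl member stays the lower member, in the gas phase and in the conductor-like model of acetonitrile.

How often such an estimate holds was counted on some computed cases of the class; for further cases it may hold less often.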